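Study notes on one hydrogen shift. The forecaster could see no energy, no length and no other number of the calculation. It did have the structures, the bonds that change, the level and the medium. Here is the step as drawn: `FC(F)/[C:2]([CH:8]=[CH2:11])=[CH:1]/[CH:7]=[CH:10]\[CH3:4]>>FC(F)[C:2](=[CH:8]/[CH3:11])/[CH:1]=[CH:7]\[CH:10]=[CH2:4]`.

As drawn, from left to right, this step is a [1,7]-sigmatropic hydrogen shift.

Read along the chain, the atoms run C4, C10, C7, C1, C2, C8, C11. C4 is a methyl carbon carrying H4, C11 is the methylene end, and C2 bears the difluoromethyl group. H4-C11 forms and H4-C4 breaks. In the same step C4-C10, C7-C1 and C2-C8 rise to double bonds, while C10-C7, C1-C2 and C8-C11 drop to single bonds.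

The forecaster reasoned that C4 and C11 are both terminal carbons. It expected a nearly symmetric setting for the hydrogen, and it expected the two partial bonds to be close in length. It expected H4 to stay a touch closer to C4 than to C11. The forecaster judged the step to be nearly thermoneutral, and it concluded that the transition state should be central. The forecaster pictured a helical transition state, and it expected that shape to add some cost to the intrinsic price of moving a hydrogen between two carbons. The forecaster judged the difluoromethyl group too remote from both ends to shift the barrier by much.

Now the calculation. Take the bond that H4 leaves. The path opens with H4-C4 measuring 1.11 Å at the reactant end of the path. The optimised structure then has H4-C4 measuring 1.37 Å at the transition state. The forecast of 1.42 Å for H4-C4 came out 0.05 Å too long, which counts as a hit.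

On the receiving side the optimised structure has H4-C11 measuring 1.37 Å. The forecast of 1.46 Å for H4-C11 came out 0.09 Å too long, which counts as a hit. H4-C11 at the transition state, 1.37 Å, and H4-C4, 1.37 Å, are about the same. The path closes with H4-C11 measuring 1.11 Å at the product end of the path.

What about the electrons? By bond order is meant the Wiberg bond order in the IAO basis, by charge the IAO charge, at B3LYP-D3(BJ)/def2-SVP. The two partial bonds come out as H4-C4 with a bond order of 0.45 at the transition state and H4-C11 with a bond order of 0.45. Along the chain, one set of three bonds shows C4-C10 with a bond order of 1.37, C7-C1 with a bond order of 1.42 and C2-C8 with a bond order of 1.41. The other set of three shows C10-C7 with a bond order of 1.44, C1-C2 with a bond order of 1.38 and C8-C11 with a bond order of 1.38.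

Charges next. The migrating atom has 0.14 e on H4 at the reactant end of the path beside 0.16 e on H4 at the transition state. The departing end has -0.39 e on C4 at the reactant end of the path beside -0.33 e on C4 at the transition state. The receiving end has -0.27 e on C11 at the reactant end of the path beside -0.33 e on C11 at the transition state.

How far has each of the two bonds come? H4-C4 stands at 52% of its change in bond order, and H4-C11 stands at 48% of its change in bond order. The two forming and breaking bonds have made 50% of their change in bond order on average. H4-C4 and H4-C11 are about equally far along at the transition state. The blind forecast that the transition state would be central holds: the saddle point is central. The path runs in one stage.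

Now the energy. What follows is electronic energy at ωB97M-V/def2-TZVP on geometries from B3LYP-D3(BJ)/def2-SVP in the gas phase wherever nothing else is named, with each barrier counted from the reactant at its lowest located minimum. For the two sides of the step the calculation has a -0.9 kcal/mol reaction energy in electronic energy between the separate, relaxed molecules of the two sides at ωB97M-V/def2-TZVP//B3LYP-D3(BJ)/def2-SVP in the gas phase.

What does a continuum medium do to the climb? Going from the gas phase to the SMD (solvation model based on density) continuum model of toluene at B3LYP-D3(BJ)/def2-SVP, in electronic energy, moves the barrier, counted from the reactant at its lowest located minimum, by 0.1 kcal/mol, which counts as about the same. Going from the gas phase to the SMD (solvation model based on density) continuum model of acetonitrile at B3LYP-D3(BJ)/def2-SVP, in electronic energy, moves the barrier, counted from the reactant at its lowest located minimum, by 0.1 kcal/mol, which counts as about the same.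

Last comes the climb itself. The barrier in electronic energy above the reactant at its lowest located minimum in the gas phase, always with the saddle point and the minima on both sides as optimised at B3LYP-D3(BJ)/def2-SVP, comes to 22.6 kcal/mol at B3LYP-D3(BJ)/def2-SVP, 26.2 kcal/mol at B3LYP/6-31G(d), 26.5 kcal/mol at M06-2X/6-31G(d), 24.9 kcal/mol at ωB97X-D/6-311+G(d,p) and 27.7 kcal/mol at ωB97M-V/def2-TZVP. The blind forecast of 24.0 kcal/mol for the barrier in electronic energy above the reactant at its lowest located minimum at ωB97M-V/def2-TZVP//B3LYP-D3(BJ)/def2-SVP in the gas phase came out 3.7 kcal/mol too low.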